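`C[N+:10](=[CH2:5])[CH-:9]/[CH:6]=[C:7](/C1OCCO1)[CH3:1]`

Study notes, groups at the reacting atoms. C5 is a terminal methylene carbon, drawn with a double bond to N10, and N10 bears a methyl group and the formal plus charge. C9, the other carbon on N10, bears the formal minus charge. C1 is a methyl carbon on C7, and C7 also bears a dioxolane ring, attached through the ring carbon between its two oxygens. The reaction as drawn: `C[N+:10](=[CH2:5])[CH-:9]/[CH:6]=[C:7](/C1OCCO1)[CH3:1]>>C[N:10]([CH3:5])/[CH:9]=[CH:6]\[C:7](C1OCCO1)=[CH2:1]`. As drawn, from left to right, this step is a [1,6] shift of hydrogen from a methyl group, cis to the dipole on the far carbon of the vinyl group, to the methylene end of a vinyl azomethine ylide, giving an N-methyl-1-aminodiene.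

On the left stands the ylide `[CH2:5]=[N+:10](C)[CH-:9]/[CH:6]=[C:7](\[CH3:1])C1OCCO1`, one molecule whose two formal charges cancel. On the right stands the aminodiene `[CH2:1]=[C:7](/[CH:6]=[CH:9]\[N:10](C)[CH3:5])C1OCCO1`, one molecule with no formal charges at all. H1 is the atom that changes partner: the new bond H1-C5 forms and H1-C1 breaks. C5 holds two hydrogens on the left and three on the right, which makes it a methyl carbon on N10. C1 holds three hydrogens on the left and two on the right, which makes it a terminal methylene carbon on C7. N10-C5 drops to a single bond, and C1-C7 rises to a double bond. C6-C9 rises to a double bond, and C7-C6 drops to a single bond. The new double bond C6-C9 is drawn cis, with N10 and C7 on one side of it.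

The two reaction energies told here are taken between the reactant and the product, each at its lowest located minimum, as the product side's energy less the reactant side's; in this class one molecule becomes another; a single level serves throughout, B3LYP-D3(BJ)/def2-SVP in the gas phase, for geometries and harmonic frequencies too. The electronic reaction energy of this step, -18.7 kcal/mol, becomes -17.7 kcal/mol with zero-point energy: the correction amounts to +1.0 kcal/mol. Zero-point energy is what vibrations hold even at absolute zero, and the correction is its change from the reactant side to the product side; no molecule is gained or lost here, so the correction reflects stiffer or softer vibrations, not more or fewer of them. For the 17,607 computed steps of whatever class in which one molecule becomes another, the largest with 26 non-hydrogen atoms, the corrections centre on a median of 0.0 kcal/mol, with four in five between -0.9 kcal/mol and +1.9 kcal/mol; for any such step of a class not counted here the rule by the count of molecules lets the electronic reaction energy stand as the estimate; margin 1.9 kcal/mol. Narrowed to this class (127 counted steps) the median correction is +1.0 kcal/mol and four in five fall between +0.6 kcal/mol and +1.6 kcal/mol; the step told here stands inside that range. The class's own rule puts the reaction energy with zero-point energy of a further step of the class at its electronic reaction energy plus 1.0 kcal/mol, margin 0.6 kcal/mol (how far that range reaches from its median: at least four in five of the counted steps stay within that margin); both margins are on the correction between the two kinds of energy, neither on the level's own error; a class whose margin is over half of its median (0.6 kcal/mol on 1.0 kcal/mol) settles the correction's sign in four cases of five and leaves its size between +0.6 kcal/mol and +1.6 kcal/mol: the sign carries over, the amount does not. On this step the rule by the count of molecules adds nothing: -18.7 kcal/mol against -17.7 kcal/mol computed, 1.0 kcal/mol apart, inside the count's margin of 1.9 kcal/mol. With the class's median, -18.7 kcal/mol plus 1.0 kcal/mol, the estimate for this step, -17.7 kcal/mol, meets the computed value to the tenth; the nearer estimate is the class's.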